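A: In `O=[S:2]1(=O)[CH2:8][CH:3]=[C:6](c2ccccn2)[CH2:7]1>>O=[S:2]=O.c1ccc([C:6]([CH:3]=[CH2:8])=[CH2:7])nc1` two bonds have to go: C8-S2 breaks, and C7-S2 breaks.

B: And the bonds to make?

A: No pair of separate atoms gets joined. The change on the carbon side happens along a chain that already exists: C8-C3 rises to a double bond, C6-C7 rises to a double bond, and C3-C6 drops to a single bond.

B: Walk me through the ring as drawn.

A: It has five atoms: S2, C8, C3, C6 and C7. S2 carries two oxygen atoms and is bonded to the methylene carbons C8 and C7. C3 bears one hydrogen and shares the ring's double bond with C6. C6 carries the pyridine ring, attached through the carbon next to the ring nitrogen.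

B: Which fragment leaves?

A: S2 departs with both its oxygen atoms, as sulfur dioxide, `O=S=O`. The four carbons stay bonded in the sequence C8, C3, C6, C7, and that chain is the diene `C=CC(=C)c1ccccn1`.

B: Where does the pyridine ring end up?

A: On C6 again, now an inner carbon of the diene, with C3 as the other inner carbon and C7 and C8 as the two methylene ends.

B: Does any bond of that ring change?

A: None stands among the changing bonds. The nitrogen keeps its two ring neighbours, and the ring keeps its six atoms.

B: One molecule in, two out, then. Each methylene carbon ends with a double bond in place of its bond to S2.

A: That is the whole bookkeeping of the step.

B: How high is the saddle point on the way there?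

A: Each number in a solvent rests on single points at the gas-phase geometries, in electronic energy at B3LYP-D3(BJ)/def2-SVP, and is set against the gas phase; the barrier is counted from the minimum at the reactant end of the path; up to 0.5 kcal/mol counts as about the same. The calculation gives this step a barrier of 20.2 kcal/mol in the gas phase.

B: With the conductor-like model, acetonitrile raises the barrier by 1.4 kcal/mol; toluene raises it by 0.9 kcal/mol.

A: With SMD, acetonitrile raises the barrier by 1.6 kcal/mol; toluene raises it by 1.0 kcal/mol.

B: The conductor-like model and SMD lie within 0.5 kcal/mol of each other in the barrier, for each solvent.

A: The charges are IAO charges. The labelled atoms are the five ring atoms S2, C8, C3, C6 and C7 as drawn, where C8-S2 and C7-S2 break, C8-C3 and C6-C7 rise to double bonds, and C3-C6 drops to a single bond.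

B: The labelled atoms bear 0.64 e less charge, whatever its sign, at the transition state than at the reactant end of the path.

A: In every 100 steps computed alike whose labelled atoms bear over 0.10 e less charge, signs aside, at the transition state, acetonitrile in the conductor-like model lowers the barrier in 31, raises it in 33 and leaves it about the same in 36: this step belongs to the 33 with the higher barrier; in SMD acetonitrile raises this step's barrier. With the geometries unchanged, a better level, ωB97M-V/def2-TZVP, gives this step a gas-phase barrier of 34.9 kcal/mol.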